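Which bonds are made and which are lost when the molecule on the left of this step becomes the one on the right, and what sits at the reacting atoms on each side?

On the left stands `C[C:8](=O)[O:6]/[C:7](C)=[N:2]/c1ccc(Cl)cc1`: N2 carries a para-chlorophenyl group, C7 carries a methyl group, and O6 carries an acetyl group whose carbonyl carbon is C8. On the right stands `C[C:8](=O)[N:2](c1ccc(Cl)cc1)[C:7](C)=[O:6]`, an imide: N2 bears the para-chlorophenyl group and two acetyl groups, with C7 and C8 as their carbonyl carbons.

The step drawn here, read from left to right, is a Mumm rearrangement.

One bond is new on the product side: N2-C8 forms, between the nitrogen and the carbonyl carbon of the acetyl group. One bond is gone: O6-C8 breaks. Between atoms that stay linked, C7-O6 rises to a double bond and C7-N2 drops to a single bond. N2 and O6 are bonded to C7 on both sides of the arrow, so C8 changes partner between two atoms that are each one bond away from C7. N2 has two neighbours on the left and three on the right, and O6 has two on the left and one on the right. Both molecules are neutral and hold the same atoms, so the two sides are isomers.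

Geometries, harmonic frequencies and energies are all computed at B3LYP-D3(BJ)/def2-SVP in the gas phase; both reaction energies are taken between the reactant and the product, each at its lowest located minimum, the reactant side's energy being taken off the product side's; the class is one in which one molecule becomes another. For this step the calculation gives a reaction energy of -14.0 kcal/mol in electronic energy and of -13.5 kcal/mol with zero-point energy: its correction is +0.5 kcal/mol. Zero-point energy is what vibrations hold even at absolute zero; the number of molecules stays the same, so no free motion is traded for vibration: the correction comes from vibrations that have grown stiffer or softer. Across all classes, over 14,077 computed steps in which one molecule becomes another (none larger than 26 non-hydrogen atoms), the correction has a median of 0.0 kcal/mol, and four in five lie between -0.9 kcal/mol and +1.8 kcal/mol; for any such step of a class not counted here the electronic reaction energy stands as the estimate; margin 1.8 kcal/mol. Set apart as this class, 147 counted steps show a median correction of +0.9 kcal/mol, with +0.4 kcal/mol to +1.1 kcal/mol for four in five; the step told here stands inside that range. The finer rule puts the reaction energy with zero-point energy of a further step of the class at its electronic reaction energy plus 0.9 kcal/mol, margin 0.5 kcal/mol, as far as that range reaches from the median; a margin here is on the correction alone, not on the reaction energy's own accuracy. Worked on this step, the rule by the count of molecules keeps -14.0 kcal/mol; computed: -13.5 kcal/mol; 0.5 kcal/mol apart, inside the count's margin of 1.8 kcal/mol. With the class known, -14.0 kcal/mol plus 0.9 kcal/mol comes to -13.1 kcal/mol, which leaves 0.4 kcal/mol to the computed -13.5 kcal/mol, inside the class's margin of 0.5 kcal/mol; here the class's rule comes nearer.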